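Let us put the two reactants side by side on the board. The hydrogen member is `N/[CH:5]=[CH:3]\[C:6](=O)[CH2:2]O`, the amino member is `N/[CH:5]=[C:3](/N)[C:6](=O)[CH2:2]O`. In both, C5 bears an amino group and is doubly bonded to C3, C3 is bonded to the carbonyl carbon C6, and C6 bears the hydroxymethyl carbon C2. The one change sits on C3, which bears a hydrogen in one reactant and an amino group in the other. C3 itself gains or loses no bonding partner; it stands next to both C5 and C6, two of the atoms that do.

What must change between reactant and product we read from `N/[CH:5]=[CH:3]\[C:6](=O)[CH2:2]O>>N[C@@H:5]([CH:3]=[C:6]=O)[CH2:2]O`. C2-C5 forms. C2-C6 breaks. C6-C3 rises to a double bond, and C3-C5 drops to a single bond. The four reacting atoms make a ring of four at the saddle point, and the product is a single molecule with a ketene group.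

What would one expect from the structures alone? The forecaster reasoned that a second amino group on the double bond would add conjugation of its own toward the carbonyl group (mistakenly, since an amino group on C3 donates toward C5, not into the carbonyl group), and that this help would be felt in full in the reactant. The forecaster pictured C3 at the saddle point as the middle atom of a three-carbon allylic unit, where the lone pair should find little frontier orbital to mix with. The amino group was thought to stabilise the reactant more than the saddle point, so the barrier should be the greater one with the amino group.

Now we need energies, and we fix the convention once: energies are given in electronic energy at B3LYP-D3/TZVP in the gas phase, unless something else is named, and a barrier is counted from the reactant as the data set optimised it on its own. The energies are the RGD1 data set's own, at B3LYP-D3/TZVP; the set assigned each saddle point to its reaction with a trained classifier and reports no path followed from any of them at a DFT level; bond orders and charges are ours, at B3LYP-D3(BJ)/def2-SVP on the data set's geometries.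

On the two barriers: the blind forecast that the hydrogen member would have the lower barrier holds: the barrier in electronic energy at B3LYP-D3/TZVP in the gas phase (above the reactant as the data set optimised it on its own) for the amino member, 73.7 kcal/mol, is higher than that for the hydrogen member, 69.7 kcal/mol. The calculation gives the difference directly: the barrier in electronic energy at B3LYP-D3/TZVP in the gas phase (above the reactant as the data set optimised it on its own) of the amino member lies 4.0 kcal/mol above that of the hydrogen member.

Next we look at each saddle point. The changed group stands beside C5, and the bond we ask about is C2-C5: C2-C5 at the transition state of the hydrogen member, 2.27 Å, is longer than that bond at the transition state of the amino member, 2.23 Å. Within the hydrogen member, C2-C5 at the transition state of the hydrogen member, 2.27 Å, is longer than C2-C6, 2.12 Å. Within the amino member, C2-C6 at the transition state of the amino member, 2.13 Å, is shorter than C2-C5, 2.23 Å.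

Before any word on how far the bonds have changed, a definition: by bond order is meant the Wiberg bond order in the IAO basis, at B3LYP-D3(BJ)/def2-SVP on the data set's geometries. With that in hand, the two members are about the same in the C2-C6 distance, the mean share of their change in bond order that the two forming and breaking bonds have made and the synchronicity, all at the transition state. On the position of the saddle point, the transition state is central in both members.

Then the product side, where the amino group stands on the ketene carbon C3: the reaction energy in electronic energy at B3LYP-D3/TZVP in the gas phase (between the molecules of the two sides, each as the data set optimised it on its own) for the hydrogen member, 15.6 kcal/mol, is lower than that for the amino member, 24.9 kcal/mol.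

That leaves the size of the gap between the two barriers: the blind forecast of 3.0 kcal/mol for the gap by which the hydrogen member would lie below the other, both barriers taken in electronic energy at B3LYP-D3/TZVP in the gas phase (above the reactant as the data set optimised it on its own), came out 1.0 kcal/mol too small, which counts as a hit.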